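Begin with the bonds that change: `[Pd+:1]<-1([CH2:6][CH2:3]c2oc(c(c2Br)SC(C)C)C(Nc2n[nH]nn2)=O)<-[n:5]2ccccc2-c2[n:2]1cccc2>>[PdH+:1]<-1<-2(<-[CH:3](c3c(Br)c(SC(C)C)c(C(=O)Nc4nn[nH]n4)o3)=[CH2:6]1)<-[n:2]1ccccc1-c1cccc[n:5]21`. In the drawing Pd1-H3 forms while C3-H3 breaks; C3 joins Pd1 as part of the bound alkene. The step is the loss of a beta hydrogen from a cationic palladium alkyl to the metal. An arrow shows a ligand atom that lends electrons to the metal, and arrows from neighbouring carbons stand for one side-on hold. Behind coordinates and energies stands the neural network potential OrbMol v2. What sits on the metal? The ligands on Pd1 at the start include bipyridine. The alkyl chain is the other ligand: C6 is a methylene on Pd1, and C3 carries a furan ring with a bromine, an isopropyl sulfide and an amide leading to a tetrazole. At the start H3 and C3 are held by Pd1 in an agostic contact that is not drawn. The complex holds a single positive charge in all, with no counterion. Only this one step of the cycle was computed. At the start C6 stands across Pd1 from N2, at the end the former H3 from N5, and no rearranged form was calculated.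

A blind forecaster was given the kind of step, the drawing and a short note on the start, and no number. It reasoned that the start was already prepared, with H3 leaning on an electron-poor cationic metal held in a rigid frame, and it therefore foresaw a small barrier. It pictured H3 sliding onto Pd1 while C3 dropped towards the metal and C3-C6 tightened towards a double bond. It then judged the end to lie uphill, as the hydride had to sit opposite a bipyridine nitrogen and a cationic metal gave little back-donation to the alkene. The furan helped by conjugating with the new double bond, it thought, but its electron-poor substituents and its bulk took that help away. An uphill step, it concluded, had a late saddle point lying near the end, with H3 almost fully bonded to Pd1 and still near C3 in a tight triangle.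

Now turn to the calculation. OrbMol v2 aims to copy ωB97M-V/def2-TZVPD; a small network taught at this level on like steps corrected the electronic energies. Zero-point energy is not part of the electronic energies, while a hydrogen moves in this step. Values are gas-phase electronic energy, counted from the first minimum. How steep is the path? From the start, the complex makes a climb of 1.3 kcal/mol to the saddle point. A single starting conformer underlies the barrier. The guess for the barrier, 6.0 kcal/mol, ended up 4.7 kcal/mol too high. The end lies 7.3 kcal/mol below the start. For end minus start the forecast stood at 3.5 kcal/mol, 10.8 kcal/mol too high. In one direction, forward or back, the barrier is near the error of the method.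

Where does H3 stand at the transition state? At the start C3-H3 is 1.23 Å, at the transition state 1.64 Å. On C3-H3 in the transition structure the forecaster gave 1.60 Å, which is 0.04 Å too short. Pd1-H3 goes from 1.56 Å in the transition state to 1.51 Å at the end. For Pd1-H3 at the transition state the forecast stood at 1.60 Å, 0.04 Å too long. Pd1-C3 goes from 2.27 Å at the start to 2.18 Å at the transition state. Pd1-C6 goes from 1.99 Å through 2.06 Å in the transition structure to 2.19 Å. At the saddle point C6-C3 measures 1.42 Å; it is 1.48 Å at the start and 1.37 Å at the end. At the start Pd1-N5 is 2.08 Å, at the saddle point 2.15 Å, at the end 2.20 Å. At the start Pd1-N2 is 2.13 Å, at the saddle point 2.11 Å, at the end 2.07 Å. The angle C6-Pd1-N5 reads 102° at the transition state, against 104° at the start and 102° at the end.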